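`[H]/N=[C:7](\C)[O:3][CH2:8][NH2:1]`

C7 bears a methyl group and a double bond to an imine nitrogen with one hydrogen on it, and its remaining bond runs to O3. O3 links on to the methylene carbon C8, and C8 carries the amino nitrogen N1. The reaction as drawn is `[H]/N=[C:7](\C)[O:3][CH2:8][NH2:1]>>[O:3]=[CH2:8].[H]/N=[C:7](\C)[NH2:1]`. Sorted by what happens to the bonds, this step stands with steps that start from one molecule, from two public data sets, recomputed alike, in which likewise a carbon-nitrogen bond forms, a carbon-nitrogen bond breaks, a carbon-oxygen bond breaks and a carbon-oxygen single bond becomes a double bond. For the class it counts which bonds change and which of them share an atom, nothing else in the molecule; no member has more than 10 non-hydrogen atoms.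

What kind of molecule is the reactant? It is an open-chain imidate: the oxygen O3 joins the carbon of an imine group to a methylene group that ends in a primary amine. The four atoms C7, O3, C8 and N1 lie in that order along the chain.

Which bonds change? C7-N1 forms and C7-O3 breaks. C8-N1 breaks, and C8-O3 rises to a double bond.

What shape do the reacting atoms take at the saddle point? There C7, O3, C8 and N1 form a ring of four atoms.

What comes out of the step? Two molecules leave it. One is formaldehyde, `[CH2:8]=[O:3]`, in which C8 now bears just O3 and its two hydrogens. The other is acetamidine, `[H]/N=[C:7](\C)[NH2:1]`, in which C7 bears the amino group of N1 in place of O3.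

Barriers from the minimum at the reactant end of the path, in electronic energy, in the gas phase, on geometries optimised at B3LYP-D3(BJ)/def2-SVP. From B3LYP-D3(BJ)/def2-SVP to ωB97M-V/def2-TZVP this step's barrier goes from 48.1 kcal/mol to 47.5 kcal/mol: by -0.6 kcal/mol. For that change the class's median is +1.0 kcal/mol over 128 steps computed alike; eight of ten lie between -1.4 kcal/mol and +4.9 kcal/mol; this step lies inside that span. Here the allowance outweighs the class's median move, +1.0 kcal/mol; take the barrier at B3LYP-D3(BJ)/def2-SVP of a next step computed alike and add the median of its class; the barrier at ωB97M-V/def2-TZVP should lie within 3.9 kcal/mol of that: the sum lay that near in eight of ten or more of the steps counted. Left as it stands, this step's 48.1 kcal/mol at B3LYP-D3(BJ)/def2-SVP lies 0.6 kcal/mol from its barrier at ωB97M-V/def2-TZVP; the sum with the median, 49.1 kcal/mol, is 1.6 kcal/mol off, within the allowance; for this one step adding the median widens the miss. This step belongs to the 128 steps counted.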